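On the board you have `C=[C:7]=[CH:1][C:5](=[O:4])[NH:3]C>>C=[C:7]([CH:1]=[C:5]=[O:4])[NH:3]C`, and you can read the groups straight off it: the carbonyl carbon C5 carries O4 and the nitrogen N3, N3 carries one hydrogen and a methyl group, and next to C5 stands C1, a carbon with one hydrogen. What changes in this step is this: a carbon-nitrogen bond forms, a carbon-nitrogen bond breaks, a carbon-carbon single bond becomes a double bond and a carbon-carbon double bond becomes a single bond; the class of this step holds steps that start from one molecule, taken from two public data sets and computed anew, that share one pattern of such changes with it. Membership goes by the changing bonds and by which of them share an atom, not by what else the molecule bears; the largest member has 9 non-hydrogen atoms.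

What is the reactant, then? It is a secondary amide whose carbonyl carbon is joined through C1 to an allene. C7 is the central carbon of that allene, with one double bond to C1 and another to a terminal methylene group, and in the reactant C7 bears no nitrogen. Which bonds change? The N3-C5 bond breaks and the N3-C7 bond forms. C1-C7 drops to a single bond, and C5-C1 rises to a double bond. What is new in the product? It is a ketene: C5 now bears only C1 and O4, each through a double bond, and C7 now bears N3, the methylene group and C1. What do the reacting atoms form at the saddle point? N3, C5, C1 and C7 form a four-membered ring there, with O4 outside it.

B3LYP-D3(BJ)/def2-SVP, gas phase, for energies, geometries and harmonic frequencies alike; in this class one molecule passes through the saddle point, and both barriers count from the minimum at the reactant end of the path. The energy that vibrations keep at absolute zero, the zero-point energy, differs between starting point and saddle point: that difference is added to the electronic barrier. With zero-point energy the barrier of this step reads 39.7 kcal/mol, in electronic energy 40.5 kcal/mol: they differ by the correction, -0.8 kcal/mol. Among 165 steps of this class the correction runs from -2.9 kcal/mol to -1.1 kcal/mol in four cases of five, with -1.8 kcal/mol as its median; the step told here lies over that range. A margin of 1.1 kcal/mol around the electronic barrier less 1.8 kcal/mol took in at least four in five of these steps: keep it for a further step. Checked on this step itself: 38.7 kcal/mol from the rule, 39.7 kcal/mol from the calculation, a distance of 1.0 kcal/mol, inside the margin; the margin is the greater distance from the median to an end of the range, so a step past the end nearer the median may still fall inside it.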